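Student: How close can somebody come to the barrier and the transition state of this hydrogen shift with nothing but the drawn structures?

Tutor: Begin with what the forecaster could see, and what was hidden. It had the two structures, `[H]/N=N/[C:3](N)=[CH:4]/[NH2:5]` and `[H]/N=N/[CH:3](N)[C-:4]=[NH2+:5]`, the list of bonds that change, and the method and medium to be used. It had no energy, no length and no bond order from the calculation.

Read the structures yourself for a moment. H4 sits on C4, the carbon that also carries the amino nitrogen N5. In the product the former H4 stands on the neighbouring carbon C3, which bears the other amino group and the azo group. So C4-H4 breaks and C3-H4 forms. C3-C4 drops to a single bond, and N5-C4 rises to a double bond. C4 is drawn with a negative formal charge and N5 with a positive one. The three reacting atoms, H4, C3 and C4, make up a ring of three atoms at the transition state.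

Now the forecast. The forecaster pictured the product as a divalent carbon supported only by its nitrogen neighbour. It reasoned that the reactant gives up a conjugated double bond for this, so the step should cost a great deal of energy. The forecaster argued that the return from the product side would need a climb of its own, and that the forward barrier should be the energy of reaction with that climb on top. It expected no help for the migration from the groups on C3. On the geometry, the forecaster thought that the hydrogen would bridge the two carbons with both partial bonds stretched. The forecaster inferred that a step so costly should have a late transition state, and that H4 would then stand closer to C3 than to C4.

Then the calculation. Start with the geometry: the saddle point shows 1.31 Å for C3-H4 and 1.40 Å for C4-H4 at the transition state. For the ends of the path, the calculation gives C4-H4 measuring 1.09 Å at the reactant end of the path and C3-H4 measuring 1.11 Å at the product end of the path. As for the course of the path, the path runs in one stage. One convention is needed for the next numbers: by bond order is meant the Wiberg bond order in the IAO basis, by charge the IAO charge, at B3LYP-D3(BJ)/def2-SVP. The calculation gives C3-H4 with a bond order of 0.46 at the transition state and C4-H4 with a bond order of 0.37. Averaged over these bonds, the two forming and breaking bonds have made 56% of their change in bond order on average.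

Now we need energies, and a word on how they are counted: what follows is electronic energy at ωB97M-V/def2-TZVP on geometries from B3LYP-D3(BJ)/def2-SVP in the gas phase wherever nothing else is named, with each barrier counted from the minimum at the reactant end of the path. The calculation gives a reaction energy of 39.7 kcal/mol in electronic energy between the minima at the two ends of the path at ωB97M-V/def2-TZVP//B3LYP-D3(BJ)/def2-SVP in the gas phase. For the climb it gives a barrier of 63.7 kcal/mol in electronic energy above the minimum at the reactant end of the path at ωB97M-V/def2-TZVP//B3LYP-D3(BJ)/def2-SVP in the gas phase.

That leaves the verdicts, guess by guess. On the energy, the blind forecast of 70.0 kcal/mol for the barrier in electronic energy above the minimum at the reactant end of the path at ωB97M-V/def2-TZVP//B3LYP-D3(BJ)/def2-SVP in the gas phase came out 6.3 kcal/mol too high. On the place of the saddle point along the path, the blind forecast that the transition state would be late does not hold: the saddle point is central. On the new bond, the blind forecast of 1.25 Å for C3-H4 at the transition state came out 0.06 Å too short, which counts as a hit. On the old one, the forecast of 1.50 Å for C4-H4 came out 0.10 Å too long, which counts as a hit.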